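Start with the ring of six reacting atoms at the saddle point, and with the drawing it comes from: `[H]/[N:8]=[CH:1]/C.[CH3:9][CH:7]=[CH2:2]>>C[CH:1]([NH2:8])[CH2:2][CH:7]=[CH2:9]`. A carbon-carbon bond forms, a hydrogen-nitrogen bond forms, a carbon-hydrogen bond breaks, a carbon-carbon single bond becomes a double bond, a carbon-carbon double bond becomes a single bond and a carbon-nitrogen double bond becomes a single bond: this pattern the step shares with the other members of its class, steps that start from two molecules, all from a public data set, all recomputed at one level. Of a structure only the changing bonds, and which of them have an atom in common, decide on membership; 10 non-hydrogen atoms is the largest member's size. The left-hand molecule, `[H]/[N:8]=[CH:1]/C`, is the imine of acetaldehyde: C1 carries a methyl group and a hydrogen and is double-bonded to N8, and N8 carries one hydrogen. The other molecule, `[CH2:2]=[CH:7][CH3:9]`, is propene: C2 is the methylene end of the C2-C7 double bond, C7 carries one hydrogen, and C9 is the methyl carbon, with H9 as one of its three hydrogens. Neither molecule carries a formal charge. Going round the six atoms: C1-C2 forms, joining the imine carbon to the methylene end of propene. C9-H9 breaks and N8-H9 forms, which hands H9 from carbon to nitrogen. C2-C7 drops to a single bond, C7-C9 rises to a double bond, and C1-N8 drops to a single bond. The product, `[CH2:9]=[CH:7][CH2:2][CH:1](C)[NH2:8]`, is a primary amine with a new carbon-carbon link: C1 bears the methyl group, a hydrogen, N8 and C2; N8 bears two hydrogens, the former H9 among them; C2 is a methylene between C1 and C7; and C9 is the new methylene end of the alkene. B3LYP-D3(BJ)/def2-SVP for energies, geometries and harmonic frequencies alike, ideal gases at 298.15 K and 1 atm each; in this class two molecules meet at the saddle point, and barriers count from the separated molecules. Zero-point energy, thermal enthalpy and entropy all change on the way up; the first two changes, and minus the temperature times the third, make the electronic barrier a free energy of activation. For this step the calculation gives 26.0 kcal/mol in electronic energy and 37.7 kcal/mol in free energy: its correction is +11.7 kcal/mol. At the saddle point the two partners travel and tumble as one body; the free motion that is lost shows in the entropy term, +13.3 kcal/mol by itself. 34 steps of the class are counted: their median correction is +11.7 kcal/mol, and four of five run from +10.7 kcal/mol to +12.2 kcal/mol; this step's correction lies inside that range. With 11.7 kcal/mol added, the electronic barrier met the barrier in free energy within 1.0 kcal/mol in at least four of five counted steps; the same serves for a further step of the class. Here: 37.7 kcal/mol by the sum, 37.7 kcal/mol by the calculation: 0.0 kcal/mol apart, inside the margin.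

How often such an estimate holds was counted on some computed cases of the class; for further cases it may hold less often.

B3LYP-D3(BJ)/def2-SVP puts this step's electronic barrier too low: on the same geometries ωB97M-V/def2-TZVP gives 34.9 kcal/mol.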